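Let us start with what sits around the reacting atoms on the board: `[OH+]=C([CH:9]=[CH2:2])[C:3](OC(F)(F)F)=[CH2:1]>>OC1=[C:3](OC(F)(F)F)[CH2:1][CH2:2][CH+:9]1`. The central carbon of the chain is double-bonded to a positively charged oxygen that carries a hydrogen. On one side of that carbon stands C9, part of a vinyl group ending in the methylene C2. On the other side stands C3, which bears the trifluoromethoxy group and is double-bonded to the methylene C1. So C1 and C2 are both unsubstituted methylene ends, and these are the two atoms that must meet.

In this step the new bond C2-C1 forms, C2-C9 drops to a single bond, C3-C1 drops to a single bond, the central carbon's bond to oxygen drops to a single bond, and its bond to C3 rises to a double bond. Counted around the drawn product, the ring has five members.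

What cost should we look for? The forecaster reasoned that the main cost would be twisting the two methylene ends out of conjugation. It expected a further charge, since the reactant would first have to rotate from its extended lowest minimum into a U-shaped arrangement. The forecaster argued that the positive charge should keep the barrier low compared with a neutral chain. The trifluoromethoxy group was thought to help reactant and product about equally. The forecaster also expected a downhill reaction, since a new single bond should replace a pi bond and the product should keep a delocalized cation. The trifluoromethoxy group should trim the energy released a little.

Now we need a footing for numbers: energies are given in electronic energy at ωB97M-V/def2-TZVP//B3LYP-D3(BJ)/def2-SVP in the gas phase, unless something else is named, and a barrier is counted from the reactant at its lowest located minimum. The closure then comes with a barrier in electronic energy above the reactant at its lowest located minimum at ωB97M-V/def2-TZVP//B3LYP-D3(BJ)/def2-SVP in the gas phase that comes to 18.1 kcal/mol. Turning to that climb, the blind forecast of 15.0 kcal/mol for the barrier in electronic energy above the reactant at its lowest located minimum at ωB97M-V/def2-TZVP//B3LYP-D3(BJ)/def2-SVP in the gas phase was 3.1 kcal/mol too low. The two ends of the step are separated by a -16.5 kcal/mol reaction energy in electronic energy between the separate, relaxed molecules of the two sides at ωB97M-V/def2-TZVP//B3LYP-D3(BJ)/def2-SVP in the gas phase. The blind forecast of -13.0 kcal/mol for the reaction energy in electronic energy between the separate, relaxed molecules of the two sides at ωB97M-V/def2-TZVP//B3LYP-D3(BJ)/def2-SVP in the gas phase was 3.5 kcal/mol too high.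

Next we keep the geometries and change the method. On the geometries optimised at B3LYP-D3(BJ)/def2-SVP, the saddle point's and those of the minima on both sides, the barrier in electronic energy above the reactant at its lowest located minimum in the gas phase comes to 19.1 kcal/mol at B3LYP-D3(BJ)/def2-SVP, 18.9 kcal/mol at M06-2X/def2-TZVP, 18.8 kcal/mol at ωB97X-D/6-311+G(d,p), 18.3 kcal/mol at ωB97X-D/def2-TZVP and 18.1 kcal/mol at ωB97M-V/def2-TZVP. We can now take three of these methods in turn against the one that made the geometries. Set against B3LYP-D3(BJ)/def2-SVP, M06-2X/def2-TZVP//B3LYP-D3(BJ)/def2-SVP moves the barrier, counted from the reactant at its lowest located minimum, by 0.2 kcal/mol, which counts as about the same, both in electronic energy in the gas phase. Next on the board, set against B3LYP-D3(BJ)/def2-SVP, ωB97X-D/6-311+G(d,p)//B3LYP-D3(BJ)/def2-SVP moves the barrier, counted from the reactant at its lowest located minimum, by 0.3 kcal/mol, which counts as about the same, both in electronic energy in the gas phase. The third line reads across the same way: set against B3LYP-D3(BJ)/def2-SVP, ωB97X-D/def2-TZVP//B3LYP-D3(BJ)/def2-SVP moves the barrier, counted from the reactant at its lowest located minimum, by 0.8 kcal/mol, which counts as about the same, both in electronic energy in the gas phase.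

Last we bring in a surrounding medium, with two continuum models for each of two solvents. Going from the gas phase to a conductor-like polarizable continuum model of toluene at B3LYP-D3(BJ)/def2-SVP, in electronic energy, lowers the barrier, counted from the reactant at its lowest located minimum, by 1.2 kcal/mol, and going from the gas phase to the SMD (solvation model based on density) continuum model of toluene at B3LYP-D3(BJ)/def2-SVP, in electronic energy, lowers the barrier, counted from the reactant at its lowest located minimum, by 1.9 kcal/mol. The second solvent gets the same two models. Going from the gas phase to a conductor-like polarizable continuum model of acetonitrile at B3LYP-D3(BJ)/def2-SVP, in electronic energy, lowers the barrier, counted from the reactant at its lowest located minimum, by 2.1 kcal/mol, and going from the gas phase to the SMD (solvation model based on density) continuum model of acetonitrile at B3LYP-D3(BJ)/def2-SVP, in electronic energy, lowers the barrier, counted from the reactant at its lowest located minimum, by 3.4 kcal/mol.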